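`[N:5]1([C@@H:6](CN(/C(=N/C#N)Nc2c(C)cccc2)C[CH2:7]1)c1ccccc1)[C:2](=[O:3])[c:1]1cc(OC)c(OC)c[cH:4]1`

Carbonyl carbon C2 carries O3 and, through C1, a dimethoxyphenyl ring. Nitrogen N5 carries C6, which bears a phenyl group, and the methylene C7, and these three atoms belong to a piperazine ring whose far nitrogen holds the cyanoguanidine unit.

`[N:5]1([C@@H:6](CN(/C(=N/C#N)Nc2c(C)cccc2)C[CH2:7]1)c1ccccc1)[C:2](=[O:3])[c:1]1cc(OC)c(OC)c[cH:4]1`

The moving part is C2-N5. No bond forms or breaks: this is a turn around the bond from carbon to nitrogen in a tertiary amide. The exam task is to estimate the barrier from the drawing and then test that estimate. The neural network potential OrbMol v2 provided both energies and geometries.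

The forecaster took C2-N5 as a bond with partial double-bond character, fed by donation from the nitrogen lone pair into the carbonyl, and judged the barrier to be mainly the resonance lost on turning. At the transition state the forecaster pictured N5 pyramidalized, with its lone pair roughly perpendicular to the carbonyl pi system and the axis stretched. Several features seemed to bring the barrier below that of a simple dialkyl amide: the aryl ring competed with nitrogen for the carbonyl, its ground-state twist cost strain that rotation partly relieved, the methoxy groups pushed electron density toward the carbonyl, and the distant cyanoguanidine unit made N5 a somewhat weaker donor. The forecaster placed the phenyl on C6 axial, where it added some ground-state strain without greatly hindering passage. The aryl group and the branched C6 were still judged crowded in the saddle, which offset part of the relief. The gas phase offered the polar ground state no extra stabilization, and this trimmed the barrier a little further.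

Barriers count from the first minimum, as gas-phase electronic energy. The calculation finds a climb of 11.2 kcal/mol to the saddle point. A single starting conformer stands behind the barrier. On the barrier the forecaster gave 14.0 kcal/mol, which is 2.8 kcal/mol too high. The potential aims to copy ωB97M-V in def2-TZVPD. The end lies at -0.8 kcal/mol against the start, which counts as level.

The turn is traced first through its torsions. The side of O3 is held by C6 in the form it leaves and by C7 in the form it reaches. The torsion angle O3-C2-N5-C7 runs from about 160° through 66° at the saddle to about 5°. At the saddle point the torsion O3-C2-N5-C6 comes to -65°; it is about -5° in the form it leaves and about -155° in the form it reaches. At the saddle point C6 and C7 straddle the carbonyl plane and lean toward O3.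

Next comes the axis. C2-N5 is 1.38 Å in the form it leaves, 1.44 Å in the transition structure and 1.38 Å in the form it reaches. The guess of 1.44 Å for the axis at the saddle point met the computed value. The nitrogen follows, read through its angle sum. At the saddle point the angle sum at N5 comes to about 340°; it is 359° in the form it leaves and 357° in the form it reaches.

Last comes the aryl side of the carbonyl. C1-C2 turns as well on the way. The twist about C1-C2 (zero when flat) reads about 5° in the transition state, against about 45° in the form it leaves and about 45° in the form it reaches. In the form it leaves C2-C1 is 1.50 Å, at the transition state 1.48 Å, in the form it reaches 1.50 Å. Just one of the two paths over the top was calculated.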